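Which bonds change in `C/[N+:3]([O-:5])=[CH:8]/C#N.CS(=O)(=O)[C:1]#[N:6]>>CS(=O)(=O)[C:1]1=[N:6][C@@H:8](C#N)[N:3](C)[O:5]1`, and what barrier does this step carry?

The bonds change in a ring of five atoms at the saddle point, made up of C1, N6, C8, N3 and O5. The step drawn here, read from left to right, is a 1,3-dipolar cycloaddition of a nitrone to a nitrile.

The nitrone is `C/[N+:3]([O-:5])=[CH:8]/C#N`. Its reacting unit is the chain of C8, N3 and O5. N3 bears a methyl group and the formal positive charge; it is joined to C8 by a double bond and to O5 by a single bond, and O5 bears the formal negative charge. C8 carries one hydrogen and a cyano group. None of the atoms of that cyano group is labelled, and it stands unchanged on both sides of the reaction. The nitrile is `CS(=O)(=O)[C:1]#[N:6]`. Its triple bond joins C1 to N6. C1 also bears a methylsulfonyl group, and N6 is a terminal atom with no other substituent.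

Two bonds form. C8-N6 joins the carbon end of the nitrone to the nitrogen of the nitrile, and O5-C1 joins the oxygen end of the nitrone to the carbon of the nitrile. C8-N3 drops to a single bond, and N6-C1 drops from a triple to a double bond. N3-O5 is drawn as a single bond on both sides.

The product, `CS(=O)(=O)[C:1]1=[N:6][C@@H:8](C#N)[N:3](C)[O:5]1`, is a five-membered ring closed by the two new bonds. Its N3 and O5 carry no formal charge, C8 is a stereocentre drawn in one configuration, and C1 keeps the methylsulfonyl group.

Both barriers count from the separated molecules, at B3LYP-D3(BJ)/def2-SVP, with geometries and harmonic frequencies of that level, as ideal gases at 298.15 K and 1 atm each; in this class two molecules meet at the saddle point. Added here are the changes in zero-point energy and thermal enthalpy and the entropy term, which is minus the temperature times the change in entropy. The barrier goes from 6.2 kcal/mol in electronic energy to 20.4 kcal/mol in free energy: by +14.2 kcal/mol. Two molecules become one unit at the saddle point, so free motion turns into vibration: the entropy term alone comes to +13.6 kcal/mol. 49 reactions counted for the class: a median correction of +14.1 kcal/mol, four in five between +13.5 kcal/mol and +14.8 kcal/mol; here it lies inside that range. What to try on a further reaction of the class: add 14.1 kcal/mol, allow a margin of 0.7 kcal/mol; at least four cases in five stayed inside that. Here: 6.2 kcal/mol plus 14.1 kcal/mol makes 20.3 kcal/mol, against 20.4 kcal/mol computed: 0.1 kcal/mol apart, inside the margin.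

How often such an estimate holds was counted on some computed cases of the class; for further cases it may hold less often.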